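`C=[C:7]=[N:4][CH:8]=[CH2:6].O=[CH:9]O`

Let us start with what both reactions share. One partner is `C=C=NC=C` in each case, labelled `C=[C:7]=[N:4][CH:8]=[CH2:6]`, and the other is a formyl compound whose carbon C9 carries the hydrogen H9. The same three events happen in each: C9-H9 breaks, C6-H9 forms, and C9-C7 forms. Count the reacting atoms round, C9, H9, C6, C8, N4, C7, and you have the ring of six atoms at the transition state. The whole step, for the hydroxy member, is `C=[C:7]=[N:4][CH:8]=[CH2:6].O=[CH:9]O>>C=[C:7](/[N:4]=[CH:8]\[CH3:6])[C:9](=O)O`.

What is changed? Only the group on C9. In the hydroxy member the partner is `O=[CH:9]O`, in the amino member it is `N[CH:9]=O`. Where does that group sit? Directly on an atom that gives up one bond and takes on another. You can now put the questions. What does the swap do to the barrier? How far have the two bonds at C9 come at the saddle point? What charge does C9 carry there? Where does each step end?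

Take the barrier to begin with, and note the convention: what follows is electronic energy at ωB97M-V/def2-TZVP on geometries from B3LYP-D3(BJ)/def2-SVP in the gas phase wherever nothing else is named, with each barrier counted from the complex of the two partners. Going through the pair, from the amino member to the hydroxy member the barrier in electronic energy above the complex of the two partners at ωB97M-V/def2-TZVP//B3LYP-D3(BJ)/def2-SVP in the gas phase goes up by 2.0 kcal/mol, from 46.0 kcal/mol to 48.0 kcal/mol.

Now look at the two transition states, and again a convention is needed: by bond order is meant the Wiberg bond order in the IAO basis, by charge the IAO charge, at B3LYP-D3(BJ)/def2-SVP. The group stands on C9. The bond to ask about is C9-H9, and with it the bond that receives the same hydrogen, C6-H9. How do they stand to each other? In the one case, at the transition state of the hydroxy member, C9-H9 and C6-H9 are about equally far along. In the other, C9-H9 and C6-H9 are about equally far along at the transition state of the amino member. And where along the path does the saddle point lie? The calculation finds that the transition state is early in both members.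

Next comes the atom that bears the varied group. What sits on it? Here the charge on C9 at the transition state of the amino member, 0.33 e, is more negative than that at the transition state of the hydroxy member, 0.40 e. For the remaining reacting atoms and for the bonds as a set, the two members are about the same in the mean share of their change in bond order that the three forming and breaking bonds have made, the charge on H9, the charge on C7, the charge on C6 and the synchronicity, all at the transition state.

Where do the steps end? The products are `C=C(/N=C\C)C(=O)O` and `C=C(/N=C\C)C(N)=O`, and the reaction energy in electronic energy between the minima at the two ends of the path at ωB97M-V/def2-TZVP//B3LYP-D3(BJ)/def2-SVP in the gas phase for the hydroxy member, -28.1 kcal/mol, is higher than that for the amino member, -31.8 kcal/mol.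

One more look, this time at the level of the geometries themselves. There you find a barrier for the hydroxy member of 43.8 kcal/mol in electronic energy above the complex of the two partners at B3LYP-D3(BJ)/def2-SVP in the gas phase. Beside it stands a barrier for the amino member of 40.6 kcal/mol in electronic energy above the complex of the two partners at B3LYP-D3(BJ)/def2-SVP in the gas phase.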